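Picture what the forecaster had in front of it, class: the drawn structures, the bonds that change, the level, the medium and the question, and no number of the calculation at all. You get the same drawing: `C[CH:4]=[CH2:6].N[C:3](=O)[O:1]O>>C[CH:4]([O:1]O)[CH2:6][C:3](N)=O`. Partner A is `N[C:3](=O)[O:1]O`, which bears O1 and C3, and partner B is `[CH2:6]=[CH:4]C`, which bears C4 and C6.

Read it off with me. In partner A the carbonyl carbon C3 bears an amino group and is tied to O1, which carries a further oxygen. In partner B, C4 bears the methyl group and is double-bonded to the terminal carbon C6. C6-C3 forms, C4-O1 forms, C3-O1 breaks, and C4-C6 drops to a single bond. The reacting atoms C3, O1, C4 and C6 form a ring of four atoms at the transition state.

What would you make of that with nothing but the drawing? The forecaster reasoned that orbitals would give a concerted four-centre addition across a carbon-carbon double bond no help, and that it could go only through polarised partners with uneven, partly ionic bond changes. It reasoned that the nitrogen lone pair should stabilise a cation at C3 once O1 left. The forecaster thought that the methyl group would put positive charge on C4 and that the alkene would bond through C6. From this the forecaster concluded that C6-C3 would run ahead and that O1 would close onto C4 while still leaving C3. It expected C6-C3 to be the shorter of the two at the transition state, with C4-O1 somewhat longer. The forecaster argued that nothing would solvate this charge separation, so the barrier should stay high, above ordinary pericyclic values. The forecaster reasoned that one strong bond broken against two made and a pi bond lost would roughly cancel, and that the transition state should sit midway along the path, a central one.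

Now to the calculation, where barriers are counted from the complex of the two partners; unless something else is named they are given in electronic energy, in the gas phase, at ωB97M-V/def2-TZVP//B3LYP-D3(BJ)/def2-SVP. How high is the climb? Start from the separated molecules and look at what each contribution costs: the 46.4 kcal/mol of electronic energy to distort partner A, the 9.2 kcal/mol of electronic energy to distort partner B and the electronic interaction energy of -9.4 kcal/mol between them add up to the barrier of 46.2 kcal/mol in electronic energy above the separated molecules at B3LYP-D3(BJ)/def2-SVP in the gas phase. The climb proper comes out as a barrier in electronic energy above the complex of the two partners at ωB97M-V/def2-TZVP//B3LYP-D3(BJ)/def2-SVP in the gas phase that comes to 55.3 kcal/mol. The blind forecast of 42.0 kcal/mol for the barrier in electronic energy above the complex of the two partners at ωB97M-V/def2-TZVP//B3LYP-D3(BJ)/def2-SVP in the gas phase was 13.3 kcal/mol too low. For the step as a whole there is a -12.3 kcal/mol reaction energy in electronic energy between the minima at the two ends of the path at ωB97M-V/def2-TZVP//B3LYP-D3(BJ)/def2-SVP in the gas phase. At this level and between these minima, the step runs further downhill than the forecaster's guess that the bonds made and lost would roughly cancel.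

What does the path look like on the way? The path runs in one stage, through a transition state with a single imaginary frequency of 632i cm-1. Of the stretching of the three forming and breaking bonds in the imaginary mode, C6-C3 makes up 70%.

Now take the bonds one at a time, beginning with the link between the two carbons. The path finishes with C6-C3 measuring 1.52 Å at the product end of the path, and the transition state itself has C6-C3 measuring 1.93 Å at the transition state. The forecast of 2.05 Å for C6-C3 was 0.12 Å too long, which counts as a hit.

Next, the oxygen end of the alkene. Here the path finishes with C4-O1 measuring 1.42 Å at the product end of the path, while the optimised transition state shows C4-O1 measuring 2.04 Å at the transition state. The forecast of 2.15 Å for C4-O1 was 0.11 Å too long, which counts as a hit.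

Then the third bond, C3-O1, which breaks. You begin from C3-O1 measuring 1.36 Å at the reactant end of the path and arrive at C3-O1 measuring 1.63 Å at the transition state.

Lengths are one measure, and you want a second one for the electrons: by bond order is meant the Wiberg bond order in the IAO basis, by charge the IAO charge, at B3LYP-D3(BJ)/def2-SVP. The bond order of C6-C3 at the transition state, 0.47, is larger than that of C4-O1, 0.29. Beside these stand a C3-O1 bond order of 0.62 at the transition state and a C4-C6 bond order of 1.35.

Which way does charge go between the partners? Look at the frontier orbitals: the gap from the HOMO of partner A to the LUMO of partner B at B3LYP-D3(BJ)/def2-SVP, 7.8 eV, is larger than the gap from the HOMO of partner B to the LUMO of partner A at B3LYP-D3(BJ)/def2-SVP, 7.3 eV. Partner A has taken up 0.24 e of charge at the transition state, and partner B has given up 0.24 e of charge at the transition state.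

How far along the way has each bond come? C6-C3 has covered 49% of the way to its product bond order at the transition state. C4-O1 has covered 30% of the way to its product bond order. C3-O1 has covered 40% of the way to its product bond order. On average the three forming and breaking bonds stand at 40% of their change in bond order. The blind forecast that the transition state would be central does not hold: the transition state is early.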